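Start at the reactant end of the path, with every bond as drawn: a four-membered ring, `O=[C:2]1[CH:8]=[C:1](c2ccccc2Cl)[CH2:9]1`. Reading round the ring, C2 is the carbonyl carbon and holds the oxygen. C8 carries one hydrogen and is double-bonded to C1. C1 carries the chlorophenyl ring, and C9 is a methylene bonded to both C1 and C2. The ring therefore holds a ketone, one carbon-carbon double bond and one saturated carbon. The chlorine is on the benzene ring, on the carbon next to the one joined to C1, and that ring takes no part in the drawn change.

The step to work through is `O=[C:2]1[CH:8]=[C:1](c2ccccc2Cl)[CH2:9]1>>O=[C:2]=[CH:8][C:1](c1ccccc1Cl)=[CH2:9]`. The step drawn here, read from left to right, is an electrocyclic ring opening of a cyclobutenone to a vinylketene.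

The product as drawn, `[CH2:9]=[C:1]([CH:8]=[C:2]=O)c1ccccc1Cl`, is an open chain. One bond is cut outright: C2-C9 breaks, and the four-membered ring is gone. Nothing new is joined. Walking along the chain, the oxygen stays on C2, C2-C8 rises to a double bond, C8-C1 drops to a single bond and C1-C9 rises to a double bond. The chlorophenyl ring stays on C1, and C9 is now a terminal methylene.

Before any energy comes in, the level here is B3LYP-D3(BJ)/def2-SVP in the gas phase and the kind of energy electronic energy, save where another is named; a barrier is measured from the minimum at the reactant end of the path. For the bonds, bond orders are Wiberg bond orders in the IAO basis.

The bond to watch is C2-C9. What do its length and bond order stand at on the way up, and what energy goes with them? Once 27% of the stretch of the path in which the bonds change lies behind, the electronic energy at B3LYP-D3(BJ)/def2-SVP in the gas phase has come to 18.1 kcal/mol above the minimum at the reactant end of the path; C2-C9 measures 1.87 Å (bond order 0.73).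

Where does the transition state lie? The transition state is reached at 56% of the stretch of the path in which the bonds change.

And how far has the breaking bond gone at that point? At the transition state the breaking bond stands at 56% of its change in bond order; under 40% counts as early and over 60% as late, so it is central; the per cent of the stretch measures something else, the place on the way.

How high is the transition state, the number a synthetic chemist looks for first? The calculation gives a barrier of 26.1 kcal/mol at B3LYP-D3(BJ)/def2-SVP in the gas phase, in electronic energy, above the minimum at the reactant end of the path. Beside it stands a barrier of 28.3 kcal/mol at ωB97M-V/def2-TZVP//B3LYP-D3(BJ)/def2-SVP in the gas phase, in electronic energy, above the minimum at the reactant end of the path.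

The path has a single stage.

What is left of C2-C9 on the other side of the transition state? Once 97% of the stretch of the path in which the bonds change lies behind, the electronic energy at B3LYP-D3(BJ)/def2-SVP in the gas phase has come to 13.9 kcal/mol above the minimum at the reactant end of the path; C2-C9 measures 2.44 Å (bond order 0.11).

From the point at 97% of that stretch the energy has 11.9 kcal/mol yet to fall to the minimum at the product end of the path. The step as drawn has a reaction energy of 2.0 kcal/mol at B3LYP-D3(BJ)/def2-SVP in the gas phase, in electronic energy, between the minima at the two ends of the path.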